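`CC(C)O[C:5](=[O:10])[CH:8]=[C:9]=[O:2].C[C:7](C(F)(F)F)=[O:6]`

On the ketene partner an isopropyl ester group sits right beside the reacting carbons: the ester carbon C5 carries the isopropoxy oxygen and the carbonyl oxygen O10. C5 is joined to C8, which bears one hydrogen, and C8 is joined to the ketene carbon C9, which is double-bonded to O2. On the ketone partner the carbonyl carbon C7 carries a methyl group and a trifluoromethyl group, and its oxygen is O6. The reaction as drawn is `CC(C)O[C:5](=[O:10])[CH:8]=[C:9]=[O:2].C[C:7](C(F)(F)F)=[O:6]>>CC(C)O[C:5]1=[CH:8][C:9](=[O:2])[O:6][C@@:7](C)(C(F)(F)F)[O:10]1`.

Now read across the arrow. O10, the ester's carbonyl oxygen, has a new bond to C7, and O6, the ketone's oxygen, has a new bond to C9. The ketone carbon has lost its double bond: C7-O6 drops to a single bond. C7 now holds four different substituents, namely the methyl group, the trifluoromethyl group, O6 and O10, and the product is drawn with one defined configuration there. In the other partner O10-C5 drops to a single bond, C5-C8 rises to a double bond and C8-C9 drops to a single bond, so one of the ketene's two adjacent double bonds is gone. C5 is now an alkene carbon that bears two oxygens, and the isopropoxy group stays on it throughout. C9 is drawn as a carbonyl carbon on both sides of the arrow. The product as drawn is a six-membered ring holding two oxygens and four carbons. Both new bonds, O10-C7 and C9-O6, form in the same step, across one saddle point. How high is that pass?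

Each number in a solvent rests on single points at the gas-phase geometries, in electronic energy at B3LYP-D3(BJ)/def2-SVP, and is set against the gas phase; the barrier is counted from the complex of the two partners; up to 0.5 kcal/mol counts as about the same. For this step the calculation gives a barrier of 7.8 kcal/mol in the gas phase. Acetonitrile raises the barrier by 1.1 kcal/mol in the conductor-like model and raises it by 0.6 kcal/mol in SMD. Toluene raises the barrier by 0.6 kcal/mol in the conductor-like model and raises it by 0.2 kcal/mol in SMD: the second counts as about the same as in the gas phase. Acetonitrile and toluene leave the barrier about where the other does, 0.5 kcal/mol apart, both in the conductor-like model. Charges are IAO charges. The labelled atoms are, as drawn, the ring atoms C5, C8, C9, O6, C7 and O10 of the product and the carbonyl oxygen O2: O10-C7 and C9-O6 form, C5-C8 rises to a double bond, O10-C5, C8-C9 and C7-O6 drop to single bonds, and C9-O2 is drawn double on both sides. At the transition state the labelled atoms bear about as much charge, signs aside, as at the reactant end of the path. Of every 100 steps computed alike whose labelled atoms bear about as much charge, signs aside, at the transition state, acetonitrile in the conductor-like model lowers the barrier in 46, leaves it about the same in 36 and raises it in 18: this step is one of the 18 with the higher barrier; in SMD acetonitrile raises this step's barrier.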